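Notes on this step, for later. The forecaster had the drawn structures, the list of bonds that change, the level and the medium, and it worked blind to every number of the calculation. Everything it said came from reading the drawing, and the drawing is the place to begin. As drawn, the reaction runs `[H]/[N:2]=[CH:7]/[N:5]=[CH2:9].C[CH3:8]>>C[CH2:8][CH2:9]/[N:5]=[CH:7]\[NH2:2]`. Partner A is `C[CH3:8]`, which bears H8 and C8, and partner B is `[H]/[N:2]=[CH:7]/[N:5]=[CH2:9]`, which bears N2, N5, C7 and C9. Follow the atoms round the drawing. H8 moves from C8 to N2, and C8 ends up attached to C9, the methylene end of partner B. So C8-H8 breaks, and C9-C8 and N2-H8 form. Along the chain, N2-C7 drops to a single bond, C7-N5 rises to a double bond and C9-N5 drops to a single bond. Two bonds form, one breaks, and H8, N2, C7, N5, C9 and C8 make up a ring of six atoms at the transition state.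

The forecaster thought of the step as a cyclic transfer across the two ends of partner B. C9 was thought to be the electrophilic end, and N2 would be the basic site that would take up the hydrogen. The forecaster reasoned that an unactivated donor should be costly because no pi bond would be there to weaken C8-H8. It expected C8-H8 to need a long stretch before N2 could accept the hydrogen. It also expected C9-C8 to form with a poorly nucleophilic carbon. The forecaster thought that the conjugated acceptor and the six-atom ring should help against a four-centred addition, but that the methyl group on C8 would offer slight stabilization. From there it guessed one figure for the barrier. The forecaster judged the step moderately exothermic because a strong carbon-carbon bond and a nitrogen-hydrogen bond should replace a carbon-hydrogen bond and a pi bond. It concluded that the transition state should be central. For the geometry it guessed one length for C9-C8 and one for N2-H8 at the transition state.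

Now the climb. What follows is electronic energy at ωB97M-V/def2-TZVP on geometries from B3LYP-D3(BJ)/def2-SVP in the gas phase wherever nothing else is named, with each barrier counted from the separated molecules. The barrier in electronic energy above the separated molecules in the gas phase, always with the saddle point and the minima on both sides as optimised at B3LYP-D3(BJ)/def2-SVP, comes to 35.5 kcal/mol at B3LYP-D3(BJ)/def2-SVP, 41.0 kcal/mol at M06-2X/def2-TZVP and 42.2 kcal/mol at ωB97M-V/def2-TZVP. The blind forecast of 52.0 kcal/mol for the barrier in electronic energy above the separated molecules at ωB97M-V/def2-TZVP//B3LYP-D3(BJ)/def2-SVP in the gas phase was 9.8 kcal/mol too high.

Where does the energy go? Split the saddle point into its two partners, each held in its distorted shape. The electronic distortion energy of partner B at B3LYP-D3(BJ)/def2-SVP in the gas phase, 18.8 kcal/mol, is smaller than that of partner A, 33.1 kcal/mol. Working against that cost is an electronic interaction energy of -16.3 kcal/mol between the two distorted partners at the transition state at B3LYP-D3(BJ)/def2-SVP in the gas phase. On the orbital side, the gap from the HOMO of partner A to the LUMO of partner B at B3LYP-D3(BJ)/def2-SVP, 7.9 eV, is smaller than the gap from the HOMO of partner B to the LUMO of partner A at B3LYP-D3(BJ)/def2-SVP, 9.0 eV.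

Next, the saddle point itself. It carries a single imaginary frequency of 1658i cm-1. Of the stretching of the three forming and breaking bonds in the imaginary mode, C8-H8 makes up 50%, and of the stretching of the three forming and breaking bonds in the imaginary mode, N2-H8 makes up 49%. The remaining entry is the carbon-carbon contact: of the stretching of the three forming and breaking bonds in the imaginary mode, C9-C8 makes up 0%.

Take that contact as the opening geometric question. The optimised structure has C9-C8 at 2.31 Å at the transition state, against C9-C8 at 1.54 Å at the product end of the path. The blind forecast of 2.20 Å for C9-C8 at the transition state was 0.11 Å too short, which counts as a hit.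

Over to the nitrogen end of the ring, where the saddle point has N2-H8 at 1.29 Å, against N2-H8 at 1.01 Å at the product end of the path. The blind forecast of 1.35 Å for N2-H8 at the transition state was 0.06 Å too long, which counts as a hit.

The bond being given up stands at C8-H8 at 1.41 Å, coming from C8-H8 at 1.10 Å at the reactant end of the path.

For the electronic side of these bonds, the bond orders are of Wiberg's kind, in the IAO basis and the charges are IAO charges, at B3LYP-D3(BJ)/def2-SVP. The three forming and breaking bonds show a bond order of 0.34 for C9-C8 at the transition state, a bond order of 0.47 for N2-H8 and a bond order of 0.41 for C8-H8. The chain of partner B shows a bond order of 1.52 for N2-C7, a bond order of 1.39 for C7-N5 and a bond order of 1.50 for C9-N5. Along the path the bonds change in one stage. C9-C8 has made 34% of its change in bond order at the transition state, and N2-H8 has made 51% of its change in bond order. C8-H8 has made 57% of its change in bond order. On average the three forming and breaking bonds stand at 47% of their change in bond order, with a synchronicity of 0.86 at the transition state. The blind forecast that the transition state would be central holds: this is a central transition state.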